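Start with the drawing: `C[S:5][O:4][C@@H:8](C)[C:2]#[C:6]C#N>>C[S@:5](=[O:4])[C:6](C#N)=[C:2]=[CH:8]C`. On the left, S5 carries a methyl group and is bonded to O4. O4 is bonded to C8, which also bears a methyl group and a hydrogen. C8 is joined to C2 of the alkyne, and the other alkyne carbon, C6, carries the cyano group. On the right, S5 keeps its methyl group, is doubly bonded to O4 and is joined to C6, and C6, C2 and C8 form an allene chain. C6-S5 forms and C8-O4 breaks. As drawn, C2-C8 rises to a double bond, O4-S5 rises to a double bond, and C6-C2 goes from triple to double.

As drawn, from left to right, this step is a [2,3]-sigmatropic rearrangement of a propargylic sulfenate to an allenyl sulfoxide.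

The saddle point and the minima on both sides were optimised at B3LYP-D3(BJ)/def2-SVP, and at that saddle point the reacting atoms form a ring of five atoms. Every other level here is a single point on those geometries. Anyone planning to make this allenyl sulfoxide has two questions: how high is the barrier, and how far does that number differ from one level to the next?

Unless something else is named, an energy here is an electronic energy at B3LYP-D3(BJ)/def2-SVP in the gas phase and a barrier is counted from the reactant at its lowest located minimum. The calculation finds a barrier that comes to 19.8 kcal/mol above the reactant at its lowest located minimum, in electronic energy at B3LYP-D3(BJ)/def2-SVP in the gas phase. Between the two drawn structures stands an 8.6 kcal/mol reaction energy between the reactant and the product, each at its lowest located minimum, in electronic energy at B3LYP-D3(BJ)/def2-SVP in the gas phase.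

Next, another basis set on the same geometries, with the dispersion term kept. This single point returns a barrier that comes to 18.3 kcal/mol above the reactant at its lowest located minimum, in electronic energy at B3LYP-D3(BJ)/6-31G(d)//B3LYP-D3(BJ)/def2-SVP in the gas phase. Beside it comes a 5.1 kcal/mol reaction energy between the reactant and the product, each at its lowest located minimum, in electronic energy at B3LYP-D3(BJ)/6-31G(d)//B3LYP-D3(BJ)/def2-SVP in the gas phase. Set against B3LYP-D3(BJ)/def2-SVP, B3LYP-D3(BJ)/6-31G(d)//B3LYP-D3(BJ)/def2-SVP lowers the barrier, counted from the reactant at its lowest located minimum, by 1.5 kcal/mol; both barriers are in electronic energy in the gas phase.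

Last, the same basis set with the dispersion term left out. Here the calculation arrives at a barrier that comes to 20.3 kcal/mol above the reactant at its lowest located minimum, in electronic energy at B3LYP/6-31G(d)//B3LYP-D3(BJ)/def2-SVP in the gas phase. Beside it comes a 6.1 kcal/mol reaction energy between the reactant and the product, each at its lowest located minimum, in electronic energy at B3LYP/6-31G(d)//B3LYP-D3(BJ)/def2-SVP in the gas phase. Set against B3LYP-D3(BJ)/def2-SVP, B3LYP/6-31G(d)//B3LYP-D3(BJ)/def2-SVP moves the barrier, counted from the reactant at its lowest located minimum, by 0.5 kcal/mol: the two values count as about the same; both barriers are in electronic energy in the gas phase. Outside that comparison, ωB97M-V/def2-TZVP, which benchmarks usually find more accurate, gives this step a reaction energy of -2.3 kcal/mol on the same geometries. Whether the step is uphill or downhill therefore depends on the level. By experiment this kind of rearrangement runs downhill, even where a calculation makes it uphill: in solution, propargylic sulfenates as a rule turn wholly into the allenyl sulfoxides.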